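The forecaster could see the drawn structures, the bonds that change, the level of theory and the medium. It could see no energy, no length and no bond order. The reaction as drawn is `C/[N:9]=[C:2](C)/[C:4](C)=[C:6](\C)N>>C[N:9]1[C:2](C)=[C:4](C)[C:6]1(C)N`. The open chain runs from N9 through C2 and C4 to C6, with double bonds between N9 and C2 and between C4 and C6. C6 carries a methyl group and an amino group, C2 and C4 carry one methyl group each, and N9 carries a methyl group. C6-N9 forms and closes a ring of four atoms. C2-C4 rises to a double bond, and C2-N9 and C4-C6 each drop to a single bond.

How hard should this closure be? The forecaster reasoned that closing an open chain into a small ring would cost energy. It reasoned that the product would lose the extended conjugation of the reactant. Both costs should make the step uphill overall. The forecaster thought that the amino group on C6 would ease the climb by stabilising positive charge building up at that carbon. The forecaster argued that the methyl groups would raise the energy of the reactant and make the transition state comparatively less costly. A figure for the barrier was expected from the balance of these effects.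

Where on the path should the transition state lie? An uphill step should have a transition state that looks like the product. The forecaster inferred that the forming carbon-nitrogen bond would already be short there. It expected the new double bond between C2 and C4 to be largely developed. A late transition state should be the result.

Does the path cross a single saddle point, and does it pause anywhere on the way? The calculation finds a single imaginary frequency of 211i cm-1. Along the path the bonds change in one stage.

How much energy does the closure take? Unless something else is named, an energy here is an electronic energy at M06-2X/def2-TZVP on geometries from B3LYP-D3(BJ)/def2-SVP in the gas phase, and a barrier is counted from the minimum at the reactant end of the path. The two ends of the path are separated by a reaction energy in electronic energy between the minima at the two ends of the path at M06-2X/def2-TZVP//B3LYP-D3(BJ)/def2-SVP in the gas phase that comes to 12.1 kcal/mol. For the climb itself, the calculation arrives at a 32.4 kcal/mol barrier in electronic energy above the minimum at the reactant end of the path at M06-2X/def2-TZVP//B3LYP-D3(BJ)/def2-SVP in the gas phase. The blind forecast of 35.0 kcal/mol for the barrier in electronic energy above the minimum at the reactant end of the path at M06-2X/def2-TZVP//B3LYP-D3(BJ)/def2-SVP in the gas phase was 2.6 kcal/mol too high.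

How close have the two ring-closing atoms come at the top? The optimised structure has a C6-N9 distance of 2.09 Å at the transition state. The forecast of 2.02 Å for C6-N9 was 0.07 Å too short, which counts as a hit. The ring closes with a C6-N9 distance of 1.54 Å at the product end of the path.

How far have the bonds travelled on the way across? By bond order is meant the Wiberg bond order in the IAO basis, by charge the IAO charge, at B3LYP-D3(BJ)/def2-SVP. The two bonds at C2 show a C2-C4 bond order of 1.48 at the transition state and a C2-N9 bond order of 1.36. The two bonds at C6 show a C6-N9 bond order of 0.41 and a C4-C6 bond order of 1.11. C6-N9 has covered 42% of the way to its product bond order. The blind forecast that the transition state would be late does not hold: the transition state is central.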